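`C/[N:9]=[N+:6](\C)[N-:3]C1CCC1.Cl[C:5]#[CH:1]`

Two bonds have to be made, N9-C1 and N3-C5, and none has to be broken outright; nobody need take that on trust, for the drawing can be checked: `C/[N:9]=[N+:6](\C)[N-:3]C1CCC1.Cl[C:5]#[CH:1]>>C[N:9]1[N:6](C)[N:3](C2CCC2)[C:5](Cl)=[CH:1]1`. Go through the atoms one by one. On the left stands `C/[N:9]=[N+:6](\C)[N-:3]C1CCC1`, a chain of three nitrogens. N9 carries a methyl group and is drawn with a double bond to N6. N6 carries a second methyl group and the formal positive charge. N3 carries the formal negative charge and a cyclobutyl group, a ring of four carbons. Beside it stands `[CH:1]#[C:5]Cl`, in which C5 carries the chlorine and C1 the hydrogen. As drawn, from left to right, this step is a 1,3-dipolar cycloaddition of an azimine to an alkyne.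

N9 bonds to C1 and N3 bonds to C5, so the two ends of the nitrogen chain close onto the two alkyne carbons. N9-N6 drops to a single bond, and C1-C5, drawn triple on the left, is drawn double on the right. In `C[N:9]1[CH:1]=[C:5](Cl)[N:3](C2CCC2)[N:6]1C` a ring of five atoms runs through N9, N6, N3, C5 and C1, with the chlorine on C5, the cyclobutyl group on N3 and a methyl group on each of N9 and N6. The drawing carries no energies, and those are what a sceptic asks for next.

Before any number is trusted, its terms need naming: barriers are counted from the complex of the two partners; unless something else is named they are given in electronic energy, in the gas phase, at B3LYP-D3(BJ)/def2-SVP. The bond orders are of Wiberg's kind, in the IAO basis. The path runs in one stage.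

Look at the two pairs of atoms, N9 with C1 and N3 with C5. How far apart do they stand, and at what energy? 3% into the stretch of the path in which the bonds change, the electronic energy at B3LYP-D3(BJ)/def2-SVP in the gas phase stands at 9.7 kcal/mol above the complex of the two partners; N9-C1 is 2.50 Å long (bond order 0.07), N3-C5 is 2.64 Å long (0.06).

Where does the transition state lie? The transition state comes at 39% of the stretch of the path in which the bonds change. How far have the bond changes come there? Judged by how far the bond changes have come, the transition state is early. How high does it stand at each of two levels? The calculation finds a 17.9 kcal/mol barrier in electronic energy above the complex of the two partners at B3LYP-D3(BJ)/def2-SVP in the gas phase; beside it stands a 20.9 kcal/mol barrier in electronic energy above the complex of the two partners at ωB97M-V/def2-TZVP//B3LYP-D3(BJ)/def2-SVP in the gas phase.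

Back to the same atoms. What has become of N9-C1 and N3-C5 beyond the barrier? 97% into the stretch of the path in which the bonds change, the electronic energy at B3LYP-D3(BJ)/def2-SVP in the gas phase stands at 33.0 kcal/mol below the complex of the two partners; N9-C1 is 1.50 Å long (bond order 1.04), N3-C5 is 1.57 Å long (0.92). At 97% of that stretch the path is not yet at its end: the energy there lies 14.8 kcal/mol above the minimum at the product end of the path. The step has a reaction energy in electronic energy between the minima at the two ends of the path at B3LYP-D3(BJ)/def2-SVP in the gas phase that comes to -47.8 kcal/mol.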